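Student: How high is the barrier when `C[C:2](C)([C:6]#N)[C@H:8](O)[CH:1]=O` splits into `CC(C)=CO` and `N#CC=O`, and what does the transition state look like?

Let us start with what a forecaster had in hand before any number existed. It saw the drawn structures, the list of bonds that change, and the method that was going to be applied. It saw no energy, no optimised geometry, no bond order.

The drawn structures say this much. In the reactant, C2 is a quaternary carbon that carries two methyl groups, the cyano carbon C6 and the carbinol carbon C8. C8 carries the hydroxyl group and the aldehyde carbon C1. On the way to the products C1-C6 forms. C2-C6 breaks, and C8-C1 breaks as well. C2-C8 rises to a double bond, which gives the enol. The cyano group ends on the formyl carbon, and that is the second product. The labelled reaction is `C[C:2](C)([C:6]#N)[C@H:8](O)[CH:1]=O>>C[C:2](C)=[CH:8]O.N#[C:6][CH:1]=O`. The reacting atoms C6, C2, C8 and C1 close a ring of four atoms at the transition state.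

From that ring the forecaster reasoned toward the barrier. It thought that an exchange of bonds around four centres would be intrinsically costly. The forecaster argued that the cyano carbon could bridge its two carbon neighbours as a migrating group, and it thought that this would soften the cost somewhat. It also expected the hydroxyl group on C8 to help C8-C1 come apart, and it expected the two methyl groups to steady C2 while the cyano group left. The forecaster judged the fragments to be reasonably stable, but it reasoned that this would not rescue the barrier. On the geometry, the forecaster pictured bond making and bond breaking as balanced. The transition state should therefore sit midway along the path, in its view. The new bond to the cyano carbon was expected to be still long there, and the bond between C8 and the aldehyde carbon was expected to be clearly stretched.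

Now to the optimised saddle point, geometry first. It has a single imaginary frequency of 699i cm-1, and it is the only stationary point between the two ends of the path. For the bond being made, the structure shows C1-C6 at 1.76 Å at the transition state, to be set beside C1-C6 at 1.47 Å at the product end of the path. On that distance, the blind forecast of 1.95 Å for C1-C6 at the transition state came out 0.19 Å too long. The bond between the carbinol carbon and the aldehyde carbon starts with C8-C1 at 1.52 Å at the reactant end of the path, and at the saddle point the calculation finds C8-C1 at 1.64 Å at the transition state. The forecast of 2.05 Å for C8-C1 came out 0.41 Å too long. The third bond of the ring is the one that the cyano group leaves, and here C2-C6 at the transition state, 2.13 Å, is longer than C8-C1, 1.64 Å.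

Lengths alone say little about how much bonding is left, and for that we turn to bond orders. A word on definitions: the charges are IAO charges and the bond orders are of Wiberg's kind, in the IAO basis, at B3LYP-D3(BJ)/def2-SVP. Counted that way, C1-C6 has made 61% of its change in bond order at the transition state, and C2-C6 has made 74% of its change in bond order. For the remaining bond, C8-C1 has made 22% of its change in bond order. Along the path C8-C1 lags behind C2-C6, and along the path C8-C1 lags behind C1-C6. Over the whole set, the three forming and breaking bonds have made 52% of their change in bond order on average at the transition state. Where the saddle point lies on the path: the blind forecast that the transition state would be central holds: the transition state is central.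

That leaves your question about the height. The convention comes before the number: what follows is electronic energy at ωB97M-V/def2-TZVP on geometries from B3LYP-D3(BJ)/def2-SVP in the gas phase wherever nothing else is named, with each barrier counted from the minimum at the reactant end of the path. The two products lie above the reactant, with a 28.7 kcal/mol reaction energy in electronic energy between the minima at the two ends of the path at ωB97M-V/def2-TZVP//B3LYP-D3(BJ)/def2-SVP in the gas phase. The climb to the ring of four atoms comes out as a barrier of 71.1 kcal/mol in electronic energy above the minimum at the reactant end of the path at ωB97M-V/def2-TZVP//B3LYP-D3(BJ)/def2-SVP in the gas phase. As for the height, the blind forecast of 52.0 kcal/mol for the barrier in electronic energy above the minimum at the reactant end of the path at ωB97M-V/def2-TZVP//B3LYP-D3(BJ)/def2-SVP in the gas phase came out 19.1 kcal/mol too low.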